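The bonds to track in `C[C:4](=[O:10])[CH:9]=[C:1]=[O:5].C[C:3]#[CH:8]>>C[c:4]1[o:10][cH:8][c:3](C)[c:1](=[O:5])[cH:9]1` are O10-C8 and C1-C3, the two that form; every other change on my list is one of bond order. As drawn, from left to right, this step is a [4+2] cycloaddition of an alpha-oxoketene with an alkyne to a 4H-pyran-4-one.

Start with the alpha-oxoketene, `C[C:4](=[O:10])[CH:9]=[C:1]=[O:5]`. Its reacting chain runs O10, C4, C9, C1: ketone oxygen O10 is double-bonded to C4, C4 is singly bonded to C9, and C9 is double-bonded to C1. C4 also carries a methyl group, and C9 carries one hydrogen. C1 is the ketene carbon, bonded to C9 and to O5, with a double bond on each side and no substituent. The alkyne `C[C:3]#[CH:8]` is propyne: C3 bears a methyl group, C8 is the terminal carbon with one hydrogen, and a triple bond joins them.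

Now the pairing. The two ends of the chain meet the two alkyne carbons: O10 bonds to C8 and C1 bonds to C3. So the hydrogen-bearing alkyne carbon lands on the oxygen end, and the methyl-bearing one lands on the ketene carbon. Both new bonds join the two molecules, one at each end of the chain. Inside the chain, O10-C4 drops to a single bond, C4-C9 rises to a double bond, and C9-C1 drops to a single bond. C8-C3, triple in the alkyne, ends as a double bond. As drawn, C1 and O5 remain a carbonyl group.

New in `C[c:4]1[cH:9][c:1](=[O:5])[c:3](C)[cH:8][o:10]1` is the six-membered ring of C4, O10, C8, C3, C1 and C9, with O10 as ring oxygen and C1 now a ring carbonyl carbon.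

Both barriers are electronic energies in the gas phase, counted from the separated molecules, on geometries from B3LYP-D3(BJ)/def2-SVP. This step's barrier reads 16.5 kcal/mol at B3LYP-D3(BJ)/def2-SVP and 20.4 kcal/mol at B3LYP-D3(BJ)/def2-TZVP, a move by +3.9 kcal/mol. Its class, 47 steps computed alike, has a median of +3.4 kcal/mol for that change, with eight of ten from +2.9 kcal/mol to +4.1 kcal/mol: this step lies inside that span. In eight of ten or more of these steps the class's median, added to the barrier at B3LYP-D3(BJ)/def2-SVP, gave the barrier at B3LYP-D3(BJ)/def2-TZVP to within 0.7 kcal/mol: on a next step of the class computed alike allow for that much. For this step the sum is 19.9 kcal/mol and the barrier at B3LYP-D3(BJ)/def2-TZVP 20.4 kcal/mol: 0.5 kcal/mol apart, within the allowance.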